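I start from the drawing: `COC(=O)[N:7]=[N+:9]=[N-:8].COC[C:6]1=[CH:1]CCC1>>COC[C@:6]12CCC[C@H:1]1[N:7](C(=O)OC)[N:9]=[N:8]2`. I look at the groups first. N7 carries the ester group. N9 sits between N7 and N8. N9 bears the formal positive charge and N8 the formal negative charge. On the other molecule, C6 carries the methoxymethyl group and C1 carries one hydrogen. Both carbons belong to a ring of five atoms. Partner A is `COC(=O)[N:7]=[N+:9]=[N-:8]`, which bears N7, N8 and N9, and partner B is `COC[C:6]1=[CH:1]CCC1`, which bears C1 and C6.

The step drawn here, read from left to right, is a 1,3-dipolar cycloaddition of an azide to an alkene.

Which bonds change? Two bonds have to form: N7-C1 and N8-C6. A new ring closes through N7, N9, N8, C6 and C1. C1-C6 drops to a single bond. N7-N9 drops to a single bond.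

Before any numbers, I turn to what a forecaster made of these structures. The forecaster thought that the ester group on N7 would make the azide a better electrophile. The alkene should be a moderately electron-rich partner. That pairing should bring the barrier down. The quaternary carbon to be made at C6 would add to the cost of approach. The forecaster judged that the barrier should land somewhat below that of a plain azide with a simple alkene. The forecaster reasoned that the more substituted C6 could bear positive character and that C1 would be the nucleophilic end of the alkene. It mistook N7 for the more electrophilic end of the azide, which is in fact the terminal N8, and reasoned that N7 would bond to the less substituted carbon. On that reasoning, both factors should push N7-C1 further along at the transition state. The forecaster expected N7-C1 to be the shorter bond there and N8-C6 the longer.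

Now the saddle point. The optimised structure has 2.24 Å for N7-C1 and 2.18 Å for N8-C6 at the transition state. The guess that N7-C1 would be the shorter bond does not hold. The forecast of 2.15 Å for N7-C1 is 0.09 Å shorter than the calculated value and counts as a hit. The forecast of 2.35 Å for N8-C6 is 0.17 Å longer than the calculated value. For scale, I take the finished ring, with N7-C1 measuring 1.47 Å at the product end of the path and N8-C6 measuring 1.49 Å.

I need a measure of progress too. By bond order is meant the Wiberg bond order in the IAO basis, by charge the IAO charge, at B3LYP-D3(BJ)/def2-SVP. The two new bonds show an N7-C1 bond order of 0.26 at the transition state and an N8-C6 bond order of 0.32. On average the two forming bonds stand at 30% of their change in bond order. Where does this point lie on the path? The saddle point is early. The path has a single stage. The blind forecast that N7-C1 would be further along than N8-C6 at the transition state has the numbers leaning against it: they put N8-C6 ahead, though not by enough on every measure for a firm call.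

Now the energy. Unless something else is named, an energy here is an electronic energy at M06-2X/def2-TZVP on geometries from B3LYP-D3(BJ)/def2-SVP in the gas phase and a barrier is counted from the separated molecules. Which partner pays for the bending? The electronic distortion energy of partner B at B3LYP-D3(BJ)/def2-SVP in the gas phase, 6.3 kcal/mol, is smaller than that of partner A, 23.1 kcal/mol. I weigh that bending against what the partners gain from each other. The 23.1 kcal/mol of electronic energy to distort partner A, the 6.3 kcal/mol of electronic energy to distort partner B and the electronic interaction energy of -18.4 kcal/mol between them add up to the barrier of 11.0 kcal/mol in electronic energy above the separated molecules at B3LYP-D3(BJ)/def2-SVP in the gas phase.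

How high is the climb on my main footing? The step faces a 21.4 kcal/mol barrier in electronic energy above the separated molecules at M06-2X/def2-TZVP//B3LYP-D3(BJ)/def2-SVP in the gas phase. The blind forecast of 19.0 kcal/mol for the barrier in electronic energy above the separated molecules at M06-2X/def2-TZVP//B3LYP-D3(BJ)/def2-SVP in the gas phase lies 2.4 kcal/mol under the calculated value.

Where does the step end? The new ring lies at a reaction energy of -32.7 kcal/mol in electronic energy between the separate, relaxed molecules of the two sides at M06-2X/def2-TZVP//B3LYP-D3(BJ)/def2-SVP in the gas phase.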